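The first reactant, `COC(=O)C[N+:2](=[CH2:7])[O-:8]`, holds three reacting atoms in a row: the methylene carbon C7, doubly bonded to the positively charged N2, and the negatively charged O8 on that same nitrogen. N2 also carries a methylene group that leads on to a methyl ester. The second reactant, `C/[CH:3]=[CH:9]/C=O`, has a carbon-carbon double bond between C3 and C9. C3 bears a methyl group, and C9 bears the aldehyde group.

The product is `COC(=O)C[N:2]1[CH2:7][C@H:9](C=O)[C@@H:3](C)[O:8]1`. Its ring has five members: N2, C7, C9, C3 and O8. To close it, C7-C9 forms and O8-C3 forms. In the drawn structures C7-N2 drops to a single bond, and C9-C3 drops to a single bond. The formal charges on N2 and O8 are gone in the product. The aldehyde stays on C9 and the methyl group on C3, so the oxygen ends up next to the methyl-bearing carbon.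

At the transition state the reacting atoms form a ring of five atoms, and the calculated geometry is exo, with the unsaturated aldehyde s-trans.

Several things remain open. Does the ring close in one go, or is there a stop on the way? Where on the path does the transition state lie? How high is the climb? How do the two new bonds stand at the two ends of the path?

Two conventions are needed to follow the path. On the one hand, the bond orders are of Wiberg's kind, in the IAO basis and the charges are IAO charges. On the other, energies are given in electronic energy at B3LYP-D3(BJ)/def2-SVP in the gas phase, unless something else is named, and a barrier is counted from the complex of the two partners.

What shape does the path have? According to the calculation, the path runs in one stage.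

Where do the two pairs of atoms stand near the reactant end? The things to look at are the distance from C7 to C9 and the distance from O8 to C3. 4% into the stretch of the path in which the bonds change, the electronic energy at B3LYP-D3(BJ)/def2-SVP in the gas phase stands at 5.4 kcal/mol above the complex of the two partners; C7-C9 is 2.85 Å long (bond order 0.04), O8-C3 is 2.44 Å long (0.09).

Where does the top of the path lie? In the computed profile, the transition state comes at 51% of the stretch of the path in which the bonds change. As a description of its position, judged by how far the bond changes have come, the transition state is central.

How high is that top? The saddle point stands for a 15.3 kcal/mol barrier in electronic energy above the complex of the two partners at B3LYP-D3(BJ)/def2-SVP in the gas phase. A single-point energy on the same geometry yields a 17.4 kcal/mol barrier in electronic energy above the complex of the two partners at ωB97M-V/def2-TZVP//B3LYP-D3(BJ)/def2-SVP in the gas phase.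

How does each new bond move through its change? For the carbon-carbon bond, C7-C9 reaches half of its change at 62% of the stretch of the path in which the bonds change. For the oxygen-carbon bond, O8-C3 reaches half of its change at 55% of that stretch.

What does the ring look like at the product end? The same two distances are the ones to look at, now with their bond orders and the energy relative to the starting complex. 99% into the stretch of the path in which the bonds change, the electronic energy at B3LYP-D3(BJ)/def2-SVP in the gas phase stands at 11.2 kcal/mol below the complex of the two partners; C7-C9 is 1.63 Å long (bond order 0.90), O8-C3 is 1.50 Å long (0.88).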